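Which groups sit on or next to the reacting atoms in `C1CC1[N+:6](=[CH2:1])[O-:2].FC(F)(F)[C:4]#[N:7]>>FC(F)(F)[C:4]1=[N:7][CH2:1][N:6](C2CC2)[O:2]1`? The step drawn here, read from left to right, is a 1,3-dipolar cycloaddition of a nitrone to a nitrile.

On the nitrone `[CH2:1]=[N+:6]([O-:2])C1CC1`, N6 carries a cyclopropyl group and a formal positive charge. N6 is bonded to O2, which carries a formal negative charge and nothing else, and by a double bond to C1, a methylene end with two hydrogens. The reacting atoms of this molecule are thus a chain of three, C1, N6 and O2, and the one substituent on that chain stands on its middle atom.

And the partner? In the nitrile `[N:7]#[C:4]C(F)(F)F`, C4 and N7 are joined by a triple bond. C4 carries a trifluoromethyl group, whose three fluorines stand on a carbon next to C4. N7 is a terminal nitrogen that carries no group at all. Neither reacting atom bears a hydrogen, and the molecule has no formal charges.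

Which new bonds join the two molecules? Two bonds form, and each joins an end of the chain to an atom of the nitrile. C1-N7 forms between the methylene end and the bare nitrogen. O2-C4 forms between the negatively charged oxygen and the carbon that carries the trifluoromethyl group.

What happens to the bonds already there? C1-N6 drops to a single bond. N7-C4 drops to a double bond. The bonds of the cyclopropyl group and of the trifluoromethyl group stay as drawn, and neither group is joined to a new atom.

What is new in the product `FC(F)(F)[C:4]1=[N:7][CH2:1][N:6](C2CC2)[O:2]1`? A ring runs through C1, N7, C4, O2 and N6, and it holds both new bonds. N6 now bears three single bonds and no formal charge, O2 is neutral with two single bonds, C4 bears O2, the trifluoromethyl group and a double bond to N7, and C1 is a methylene group between two nitrogens.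

In this class two molecules meet at the saddle point; level, geometries and harmonic frequencies: B3LYP-D3(BJ)/def2-SVP; ideal gases, 298.15 K, 1 atm each; barriers count from the separated molecules. A Gibbs free energy of activation adds to the electronic barrier the changes in zero-point energy, thermal enthalpy and, times minus the temperature, entropy. 3.2 kcal/mol in electronic energy, 16.9 kcal/mol in free energy: a correction of +13.7 kcal/mol. By itself the entropy term is +12.7 kcal/mol: two molecules that moved freely are one unit at the saddle point, and that motion is now vibration. Over 49 counted reactions of the class: a median of +14.1 kcal/mol, +13.5 kcal/mol to +14.8 kcal/mol for four in five; here it lies inside that range. For a further reaction of the class: its electronic barrier plus 14.1 kcal/mol, margin 0.7 kcal/mol: enough in at least four of five counted reactions. Here: 3.2 kcal/mol plus 14.1 kcal/mol makes 17.3 kcal/mol, against 16.9 kcal/mol computed: 0.4 kcal/mol apart, inside the margin.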